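The forecaster could see the two structures and the bonds that change, and it could see no number of the calculation. The reaction as drawn is `C1C[N+:3]([O-:9])=[CH:1]C1.CC(=O)N(C)C[C:6]#[CH:5]>>CC(=O)N(C)C[C:6]1=[CH:5][O:9][N:3]2CCC[C@@H:1]21`. As drawn, from left to right, this step is a 1,3-dipolar cycloaddition of a nitrone to an alkyne. Partner A is `[O-:9][N+:3]1=[CH:1]CCC1`, which bears C1, N3 and O9, and partner B is `[CH:5]#[C:6]CN(C)C(C)=O`, which bears C5 and C6.

Partner A is a five-membered ring in which C1 is double-bonded to N3; N3 bears the formal positive charge, and O9, attached to N3, bears the formal negative charge. Partner B ends in a triple bond: C5 is the terminal carbon with its hydrogen, and C6 carries a methylene leading to a nitrogen that bears a methyl and an acetyl group. Two bonds form, C1-C6 and O9-C5. C1-N3 drops to a single bond, and the triple bond C6-C5 becomes a double bond. The new ring holds C1, N3, O9, C5 and C6, five atoms in all, and it shares C1-N3 with the old ring.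

The forecaster reasoned that this orientation would set the amide-bearing methylene against the ring carbon C1. It judged this the harder of the two possible orientations, so the barrier should stand somewhat above that of the other one. The forecaster thought the alkyne essentially unactivated, because a methylene would insulate the amide nitrogen. It reasoned that the driving force would come mainly from the nitrone carbon engaging the alkyne pi system. From these points the forecaster inferred a figure for the barrier above the weakly bound complex.

The forecaster mistook the nitrone carbon for the more nucleophilic terminus, which in a nitrone is the oxygen, and reasoned that C6 would be the more electrophilic alkyne carbon. On that basis it argued that the oxygen would be the less reactive end and that the terminal carbon would offer little. The forecaster concluded that C1-C6 should be noticeably shorter than O9-C5 at the transition state. Both distances should still lie well beyond their final values. The forecaster judged the addition clearly exothermic but not extremely so; it concluded that the transition state would be central.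

For the energies that come next, unless the sentence names something else, read every energy as electronic energy at ωB97M-V/def2-TZVP on geometries from B3LYP-D3(BJ)/def2-SVP in the gas phase and every barrier as measured from the complex of the two partners. In the calculation, the path runs in one stage. Across the whole step the computed profile has a reaction energy of -43.2 kcal/mol in electronic energy between the minima at the two ends of the path at ωB97M-V/def2-TZVP//B3LYP-D3(BJ)/def2-SVP in the gas phase. The two possible pairings of frontier orbitals stand side by side: the gap from the HOMO of partner A to the LUMO of partner B at B3LYP-D3(BJ)/def2-SVP, 6.2 eV, and the gap from the HOMO of partner B to the LUMO of partner A at B3LYP-D3(BJ)/def2-SVP, 6.4 eV, are about the same. Each partner pays for reaching the saddle point, and the electronic distortion energy of partner A at B3LYP-D3(BJ)/def2-SVP in the gas phase, 13.0 kcal/mol, and that of partner B, 12.2 kcal/mol, are about the same. The 13.0 kcal/mol of electronic energy to distort partner A, the 12.2 kcal/mol of electronic energy to distort partner B and the electronic interaction energy of -20.0 kcal/mol between them add up to the barrier of 5.2 kcal/mol in electronic energy above the separated molecules at B3LYP-D3(BJ)/def2-SVP in the gas phase. For the step itself the calculation yields a 20.4 kcal/mol barrier in electronic energy above the complex of the two partners at ωB97M-V/def2-TZVP//B3LYP-D3(BJ)/def2-SVP in the gas phase. The blind forecast of 16.5 kcal/mol for the barrier in electronic energy above the complex of the two partners at ωB97M-V/def2-TZVP//B3LYP-D3(BJ)/def2-SVP in the gas phase was 3.9 kcal/mol too low.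

The geometry of the saddle point comes next, and the optimised structure has C1-C6 measuring 2.22 Å at the transition state. The forecast of 2.20 Å for C1-C6 was 0.02 Å too short, which counts as a hit. The second forming bond shows O9-C5 measuring 2.05 Å. The forecast of 2.32 Å for O9-C5 was 0.27 Å too long. The guess that C1-C6 would be noticeably shorter than O9-C5 does not hold: O9-C5 is the shorter of the two. The product ring has C1-C6 measuring 1.51 Å at the product end of the path and O9-C5 measuring 1.35 Å.

By bond order is meant the Wiberg bond order in the IAO basis, by charge the IAO charge, at B3LYP-D3(BJ)/def2-SVP. O9 carries a charge of -0.53 e on O9 at the reactant end of the path and then a charge of -0.41 e on O9 at the transition state. C5 carries a charge of -0.22 e on C5 at the reactant end of the path and then a charge of -0.16 e on C5 at the transition state. On the carbon pair of the other new bond, C1 has a charge of -0.10 e on C1 at the reactant end of the path and then a charge of -0.04 e on C1 at the transition state, and C6 has a charge of -0.07 e on C6 at the reactant end of the path and then a charge of -0.13 e on C6 at the transition state. The two forming bonds carry a bond order of 0.33 for C1-C6 and a bond order of 0.35 for O9-C5. Beside them stand a bond order of 1.36 for C1-N3, a bond order of 2.47 for C6-C5 and a bond order of 1.23 for O9-N3. Along the path, C1-C6 has covered 33% of the way to its product bond order, and O9-C5 has covered 31% of the way to its product bond order. The two forming bonds have made 32% of their change in bond order on average. The blind forecast that the transition state would be central does not hold: the transition state is early.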